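In `C[S@+:7]([CH2:3][CH:4]=[CH2:6])[CH-:8]c1cccc(F)c1>>C[S:7][C@@H:8](c1cccc(F)c1)[CH2:6][CH:4]=[CH2:3]`, the bond to be made is C6-C8 and the bond to be broken is C3-S7. As drawn, from left to right, this step is a [2,3]-sigmatropic rearrangement of an allylic sulfonium or ammonium ylide.

The reactant is a neutral molecule with two formal charges on directly bonded atoms. Its sulfur atom, S7, carries the formal positive charge and three carbon substituents: a methyl group, the allylic methylene carbon C3, and C8. C8 carries the formal negative charge, one hydrogen and a phenyl ring with one fluorine atom meta to C8. The allyl chain runs from S7 through C3 to C4 and ends at C6. C3 bears two hydrogens, C4 bears one, and C6 is a terminal methylene carbon joined to C4 by the double bond. The configuration at S7 is specified in the drawing, which makes the sulfur atom the stereocentre of the reactant.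

The reacting atoms form an open chain as drawn: C8, S7, C3, C4, C6. Its two ends, C8 and C6, are the atoms that become bonded. C3-S7 breaks and C6-C8 forms in the same step. C4-C3 rises to a double bond, and C6-C4 drops to a single bond. The methyl group and the fluorinated ring appear unchanged on both sides of the drawn reaction.

The product is an uncharged thioether. S7 now bears the methyl group and C8, and C8 is a new stereocentre bearing S7, hydrogen, the fluorinated ring and C6. C3 is the methylene end of the new terminal alkene.

B3LYP-D3(BJ)/def2-SVP, gas phase, for energies, geometries and harmonic frequencies alike; in this class one molecule passes through the saddle point, and both barriers count from the reactant at its lowest located minimum. The energy that vibrations keep at absolute zero, the zero-point energy, differs between starting point and saddle point: that difference is added. The barrier goes from 4.0 kcal/mol in electronic energy to 3.7 kcal/mol with zero-point energy: by -0.3 kcal/mol. Four in five of 31 counted reactions of the class show a correction from -1.2 kcal/mol to -0.5 kcal/mol, median -0.8 kcal/mol. Taking 0.8 kcal/mol off the electronic barrier of each of these reactions gave the one with zero-point energy to within 0.4 kcal/mol in at least four cases in five: the margin to keep. Here: 3.2 kcal/mol with the median correction, 3.7 kcal/mol by the calculation: 0.5 kcal/mol apart, outside the margin.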